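Two bonds have to change in `CO[C:8](=[O:1])[N:2](C)[Si:6](C)(C)C>>CO/[C:8]([O:1][Si:6](C)(C)C)=[N:2]\C`: Si6-O1 forms and Si6-N2 breaks. The step drawn here, read from left to right, is a 1,3-shift of a silyl group from nitrogen to oxygen.

Take the reactant, `CO[C:8](=[O:1])[N:2](C)[Si:6](C)(C)C`, atom by atom. It is a carbamate. C8 is the carbonyl carbon, with three neighbours: O1 by a double bond, N2 by a single bond, and the oxygen of a methoxy group by a single bond. O1 has C8 as its only neighbour. N2 also has three neighbours: C8, a methyl group and Si6. Si6 is the silicon of a trimethylsilyl group, so it carries three methyl groups, and its fourth bond goes to N2.

Now the product, `C/[N:2]=[C:8](\OC)[O:1][Si:6](C)(C)C`. C8 carries the same methoxy group, but the rest of its bonding has been rearranged. O1 is now bonded to two atoms, C8 and Si6. N2 is also bonded to two atoms, C8 and its methyl group. Si6 has its three methyl groups, and its fourth bond goes to O1.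

Reading the two drawings side by side gives the remaining changes. N2-C8 rises to a double bond. C8-O1 drops to a single bond. So the double bond on C8 moves from the oxygen side to the nitrogen side, while the silicon moves the opposite way, from the nitrogen side to the oxygen side.

N2 and O1 are both attached to C8, which makes the chain of N2, C8 and O1 the path that the silyl group crosses. Four labelled atoms take part: Si6, N2, C8 and O1. The groups at those atoms are simple to list: a methoxy group on C8, a methyl group on N2, and three methyl groups on Si6. All of these stay attached to the same atoms from one end of the step to the other. Reactant and product hold the same atoms in a different arrangement, and both are drawn as neutral molecules with formal charges on none of their atoms.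

Energies are electronic, at B3LYP-D3(BJ)/def2-SVP in the gas phase, counted from the minimum at the reactant end of the path; how far a bond has come means the share made of its change in Wiberg bond order between the path's two ends. This step's barrier is 24.0 kcal/mol and its reaction energy +11.5 kcal/mol. The saddle point in numbers: Si6-O1 1.99 Å (bond order 0.40) and Si6-N2 2.06 Å (bond order 0.43). 52%: so far, on the mean, the two forming and breaking bonds have come at the saddle point; over 46 steps of the class, computed alike, the median is 51%, and the middle eight tenths run from 48% to 55%: this step lies inside that span. Cut in two at their median reaction energy, +9.2 kcal/mol, these steps part so: the less uphill half has its saddle points at a median of 49%, the other half at 53%: in this class the bonds have come less far at the saddle points of the less uphill steps; this step is of the more uphill half. Its class beside two others computed alike, in the order of their median reaction energies; each gives that median and the median of how far the bonds have come at the saddle points: a 1,3-dipolar cycloaddition of a nitrile oxide to an alkyne, 118 steps: -76.2 kcal/mol, 18%; a 1,3-dipolar cycloaddition of a diazo compound to an alkene, 657 steps: -23.3 kcal/mol, 34%; this step's class, 46 steps: +9.2 kcal/mol, 51%. At the more reliable ωB97M-V/def2-TZVP the median reaction energy for the 1,3-dipolar cycloaddition of a diazo compound to an alkene would be about -31 kcal/mol in place of -23.3 kcal/mol.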